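Notes to self on this step. The forecaster could see the structures, the bonds that change, the level, the medium and what was asked. It could see no number of the calculation.

The reaction as drawn: `Br/[CH:8]=[CH:4]/[CH:2]=[CH2:5].c1coc(C[CH:3]=[O:1])c1>>Br[C@@H:8]1[CH:4]=[CH:2][CH2:5][O:1][C@@H:3]1Cc1ccco1`. The step drawn here, read from left to right, is a hetero-Diels-Alder reaction of a diene with a heterodienophile. Partner A is `[CH2:5]=[CH:2]/[CH:4]=[CH:8]/Br`, which bears C2, C4, C5 and C8, and partner B is `[O:1]=[CH:3]Cc1ccco1`, which bears O1 and C3.

Reading the drawing: C8 carries the bromine, and C5 is the methylene end of the diene chain. C3 is the carbonyl carbon, O1 is its oxygen, and the furylmethyl group hangs on C3. Two bonds form, C8-C3 and C5-O1, and a six-membered ring closes. C4-C2 rises to a double bond. C8-C4 drops to a single bond, C2-C5 drops to a single bond and C3-O1 drops to a single bond.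

The forecaster reasoned that an unactivated diene and a simple aliphatic aldehyde with no Lewis acid would react sluggishly. The forecaster judged the bromine on C8 a weak perturbation. The forecaster judged the furylmethyl group on C3 a spectator chain for the electronics. The forecaster concluded that the barrier would stand above that of an all-carbon case with an activated partner. The forecaster reasoned that C3 would be the electrophilic end and C8 the more polarizable end, so C8-C3 should be the tighter contact at the saddle point. The carbon-oxygen bond C5-O1 should stay long there, since the forecaster thought oxygen would be slow to bond to carbon. The forecaster reasoned that the expected barrier and a mildly exothermic reaction would put the transition state near the middle of the path.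

Now the calculation, energy first. What follows is electronic energy with zero-point energy at ωB97M-V/def2-TZVP on geometries from B3LYP-D3(BJ)/def2-SVP in the gas phase, with each barrier counted from the separated molecules, wherever nothing else is named. The climb from the two partners comes out as a 25.5 kcal/mol barrier at ωB97M-V/def2-TZVP//B3LYP-D3(BJ)/def2-SVP in the gas phase, in electronic energy with zero-point energy, above the separated molecules. The blind forecast of 28.0 kcal/mol for the barrier in electronic energy with zero-point energy above the separated molecules at ωB97M-V/def2-TZVP//B3LYP-D3(BJ)/def2-SVP in the gas phase lies 2.5 kcal/mol over the calculated value.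

A look at the separated partners before the saddle point. Partner A has the HOMO of partner A at -6.5 eV at B3LYP-D3(BJ)/def2-SVP and the LUMO of partner A at -1.3 eV at B3LYP-D3(BJ)/def2-SVP. Partner B has the HOMO of partner B at -6.2 eV at B3LYP-D3(BJ)/def2-SVP and the LUMO of partner B at -0.9 eV at B3LYP-D3(BJ)/def2-SVP. Pairing them across, the gap from the HOMO of partner A to the LUMO of partner B at B3LYP-D3(BJ)/def2-SVP, 5.5 eV, is larger than the gap from the HOMO of partner B to the LUMO of partner A at B3LYP-D3(BJ)/def2-SVP, 4.9 eV.

Next the geometry of the saddle point, where the reacting atoms form a ring of six atoms on the endo path. The optimised structure has C8-C3 measuring 2.05 Å at the transition state. The forecast of 2.10 Å for C8-C3 is 0.05 Å longer than the calculated value and counts as a hit. The new bond to oxygen shows C5-O1 measuring 2.01 Å. The forecast of 2.40 Å for C5-O1 is 0.39 Å longer than the calculated value. For scale, the finished ring has C8-C3 measuring 1.54 Å at the product end of the path and C5-O1 measuring 1.42 Å.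

Bond orders come next, and charges are IAO charges and bond orders are Wiberg bond orders in the IAO basis, at B3LYP-D3(BJ)/def2-SVP. The two new bonds stand at a C8-C3 bond order of 0.46 at the transition state and a C5-O1 bond order of 0.37. Along the old diene chain the computed structure has a C4-C2 bond order of 1.43, a C8-C4 bond order of 1.38 and a C2-C5 bond order of 1.45. The carbonyl of partner B has a C3-O1 bond order of 1.44.

How far have the new bonds come? C8-C3 stands at 47% of its change in bond order, and C5-O1 stands at 38% of its change in bond order. The two forming bonds have made 43% of their change in bond order on average. The same structure has a synchronicity of 0.89 at the transition state. The path has a single stage. On where the saddle point lies along the path, the blind forecast that the transition state would be central holds: this is a central transition state.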